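The bonds to be made and broken lie between the named atoms of this drawn reaction: `O[CH2:2][CH3:7].N/[N:4]=[CH:9]\N>>O[CH:2]=[CH2:7].N[NH:4][CH2:9]N`. This step is classed by the bonds that change in it: a carbon-hydrogen bond forms, a hydrogen-nitrogen bond forms, two carbon-hydrogen bonds break, a carbon-carbon single bond becomes a double bond and a carbon-nitrogen double bond becomes a single bond; the other members are steps that start from two molecules, taken from a public data set and computed anew, that share this pattern. For the class it counts which bonds change and which of them share an atom, nothing else in the molecules; no member has more than 9 non-hydrogen atoms. H2 passes from C2 to C9 and H7 from C7 to N4: C2-H2 and C7-H7 break, and H2-C9 and H7-N4 form. One partner is ethanol, `[CH3:7][CH2:2]O`. Its C2 carries the hydroxyl group and two hydrogens, H2 among them; its C7 is the methyl carbon, and H7 is one of its three hydrogens. The other partner, `N/[CH:9]=[N:4]\N`, is an open chain of one carbon and three nitrogens. C9 carries an amino group and a hydrogen, N4 carries a second amino group, and a double bond joins C9 to N4. The two hydrogens that pass between the molecules stand on neighbouring carbons, and they arrive on neighbouring atoms. At the saddle point the reacting atoms form a ring of six atoms. In the product `[CH2:7]=[CH:2]O`, ethenol, C2-C7 rises to a double bond, with C2 bearing the hydroxyl group and one hydrogen and C7 bearing two hydrogens. In the product `N[CH2:9][NH:4]N`, C9-N4 drops to a single bond; C9 now bears two hydrogens, the former H2 one of them, beside its amino group, and N4 bears the former H7 beside its amino group. Geometries from B3LYP-D3(BJ)/def2-SVP; on them electronic energies in the gas phase, barriers from the separated molecules. From M06-2X/def2-TZVP to ωB97M-V/def2-TZVP this step's barrier goes from 68.0 kcal/mol to 68.4 kcal/mol: by +0.4 kcal/mol. The 54 steps of its class computed alike show +1.1 kcal/mol in the median for that change, eight of ten between +0.3 kcal/mol and +1.8 kcal/mol: this step lies inside that span. For a next step of this class computed alike, add the class's median to its barrier at M06-2X/def2-TZVP and allow 0.8 kcal/mol either way for the barrier at ωB97M-V/def2-TZVP: of the steps counted, eight of ten or more bear that out. With nothing added this step's barriers at M06-2X/def2-TZVP and at ωB97M-V/def2-TZVP lie 0.4 kcal/mol apart; adding the median gives 69.1 kcal/mol and leaves 0.7 kcal/mol: within the allowance; here the barrier at M06-2X/def2-TZVP taken as it is lies nearer than the sum. This step is one of the 54 steps counted.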